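`CC(=O)OCC[S:9]C.C1C[CH:4]([Br:6])C1`

S9 of the sulfide `CSCCOC(C)=O` carries a methyl group and a two-carbon chain that ends at the ester group. The alkyl halide `[Br:6][CH:4]1CCC1` has a four-membered ring. Its ring carbon C4 bears Br6 and stands between two methylene groups. The reaction as drawn is `CC(=O)OCC[S:9]C.C1C[CH:4]([Br:6])C1>>CC(=O)OCC[S@@+:9](C)[CH:4]1CCC1.[Br-:6]`. S9-C4 forms and C4-Br6 breaks, and the right side shows a sulfonium cation beside a free bromide anion. The step drawn here, read from left to right, is a bimolecular alkylation of a sulfide by an alkyl halide to a sulfonium salt.

The forecaster reasoned that the two ring methylene groups would hinder an approach to C4 from the side opposite Br6. It reasoned that the small ring should resist the flattening of C4 that the transition state would require. The forecaster judged that the ester group should pull a little electron density from sulfur through the chain and would make S9 a slightly weaker nucleophile. The forecaster concluded that these features should raise the barrier above that of a simple methyl bromide. The forecaster argued that two ions formed from two neutral molecules would depend on the polar continuum. It expected the stabilization of the separated ions to fall just short of paying for the broken carbon-bromine bond and the new secondary sulfonium centre, which would leave the product side above the reactants.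

One saddle point can be quoted as several barriers, each correct for its own kind of energy, level and medium. The level is ωB97M-V/def2-TZVP//B3LYP-D3(BJ)/ma-def2-SVP (with p functions on hydrogen) in a conductor-like polarizable continuum model of acetonitrile and the energies are given in electronic energy, unless something else is named; a barrier is counted from the separated molecules; the geometries were optimised in that medium too. The calculation finds a barrier in electronic energy above the separated molecules at ωB97M-V/def2-TZVP//B3LYP-D3(BJ)/ma-def2-SVP (with p functions on hydrogen) in a conductor-like polarizable continuum model of acetonitrile that comes to 21.4 kcal/mol. The blind forecast of 30.0 kcal/mol for the barrier in electronic energy above the separated molecules at ωB97M-V/def2-TZVP//B3LYP-D3(BJ)/ma-def2-SVP (with p functions on hydrogen) in a conductor-like polarizable continuum model of acetonitrile came out 8.6 kcal/mol too high.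

The kinds of energy come next, beginning from that bare electronic energy. With zero-point energy the step has a barrier in electronic energy with zero-point energy above the separated molecules at ωB97M-V/def2-TZVP//B3LYP-D3(BJ)/ma-def2-SVP (with p functions on hydrogen) in a conductor-like polarizable continuum model of acetonitrile that comes to 21.1 kcal/mol. The enthalpy gives a barrier in enthalpy above the separated molecules at ωB97M-V/def2-TZVP//B3LYP-D3(BJ)/ma-def2-SVP (with p functions on hydrogen) in a conductor-like polarizable continuum model of acetonitrile that comes to 21.5 kcal/mol. The free energy of activation is the difference in free energy between the saddle point and the separated reactants, the quantity that enters a rate expression. The harmonic treatment gives a barrier in free energy (harmonic, 1 atm) above the separated molecules at ωB97M-V/def2-TZVP//B3LYP-D3(BJ)/ma-def2-SVP (with p functions on hydrogen) in a conductor-like polarizable continuum model of acetonitrile that comes to 33.7 kcal/mol. The low modes after Grimme give a barrier in free energy (low modes after Grimme, 1 atm) above the separated molecules at ωB97M-V/def2-TZVP//B3LYP-D3(BJ)/ma-def2-SVP (with p functions on hydrogen) in a conductor-like polarizable continuum model of acetonitrile that comes to 34.4 kcal/mol. A change of standard state leads to a barrier in free energy (harmonic, 1 M) above the separated molecules at ωB97M-V/def2-TZVP//B3LYP-D3(BJ)/ma-def2-SVP (with p functions on hydrogen) in a conductor-like polarizable continuum model of acetonitrile that comes to 31.8 kcal/mol. The low modes after Grimme at that standard state give a barrier in free energy (low modes after Grimme, 1 M) above the separated molecules at ωB97M-V/def2-TZVP//B3LYP-D3(BJ)/ma-def2-SVP (with p functions on hydrogen) in a conductor-like polarizable continuum model of acetonitrile that comes to 32.6 kcal/mol.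

The same structures also serve for other levels of theory. Keeping the structures of the saddle point and of the minima on both sides as B3LYP-D3(BJ)/ma-def2-SVP (with p functions on hydrogen) gave them, the barrier in electronic energy above the separated molecules in a conductor-like polarizable continuum model of acetonitrile is 14.5 kcal/mol at B3LYP-D3(BJ)/ma-def2-SVP (with p functions on hydrogen), 22.8 kcal/mol at M06-2X/def2-TZVP, 20.1 kcal/mol at PBE0-D3(BJ)/def2-TZVP, 22.3 kcal/mol at ωB97X-D/def2-TZVP and 21.4 kcal/mol at ωB97M-V/def2-TZVP.

The medium is the last thing on the list. Going from the gas phase to a conductor-like polarizable continuum model of acetonitrile at B3LYP-D3(BJ)/ma-def2-SVP (with p functions on hydrogen), both on the geometries optimised in a conductor-like polarizable continuum model of acetonitrile, in electronic energy, lowers the barrier, counted from the separated molecules, by 10.2 kcal/mol. In the same comparison, going from the gas phase to a conductor-like polarizable continuum model of dichloromethane at B3LYP-D3(BJ)/ma-def2-SVP (with p functions on hydrogen), both on the geometries optimised in a conductor-like polarizable continuum model of acetonitrile, in electronic energy, lowers the barrier, counted from the separated molecules, by 8.9 kcal/mol. A third continuum completes the series: going from the gas phase to a conductor-like polarizable continuum model of water at B3LYP-D3(BJ)/ma-def2-SVP (with p functions on hydrogen), both on the geometries optimised in a conductor-like polarizable continuum model of acetonitrile, in electronic energy, lowers the barrier, counted from the separated molecules, by 10.4 kcal/mol.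

What remains is where the step leads. The path closes with a -7.5 kcal/mol reaction energy in electronic energy between the minima at the two ends of the path at ωB97M-V/def2-TZVP//B3LYP-D3(BJ)/ma-def2-SVP (with p functions on hydrogen) in a conductor-like polarizable continuum model of acetonitrile. It also has a -6.9 kcal/mol reaction energy in electronic energy between the minima at the two ends of the path at B3LYP-D3(BJ)/ma-def2-SVP (with p functions on hydrogen) in a conductor-like polarizable continuum model of acetonitrile. The step carries a -5.5 kcal/mol reaction energy in electronic energy between the separate, relaxed molecules of the two sides at ωB97M-V/def2-TZVP//B3LYP-D3(BJ)/ma-def2-SVP (with p functions on hydrogen) in a conductor-like polarizable continuum model of acetonitrile. The blind forecast of 4.0 kcal/mol for the reaction energy in electronic energy between the separate, relaxed molecules of the two sides at ωB97M-V/def2-TZVP//B3LYP-D3(BJ)/ma-def2-SVP (with p functions on hydrogen) in a conductor-like polarizable continuum model of acetonitrile came out 9.5 kcal/mol too high.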